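Take the two reactions as drawn. The dimethoxymethyl member is `COC(OC)/[C:9](=[CH:10]/[CH-:6][N+:7]#[C:5]C)[CH3:8]>>COC(OC)[C:9](/[CH:10]=[CH:6]\[N:7]=[CH:5]\C)=[CH2:8]`, and the tert-butoxy member is `CC(C)(C)O/[C:9](=[CH:10]/[CH-:6][N+:7]#[C:5]C)[CH3:8]>>CC(C)(C)O[C:9](/[CH:10]=[CH:6]\[N:7]=[CH:5]\C)=[CH2:8]`. What moves? H8 travels from C8 to C5: H8-C8 breaks and H8-C5 forms.

Where is the one change? It sits on C9. In the dimethoxymethyl member a carbon of the group is bonded to C9, and in the tert-butoxy member an oxygen is. C9 is next to C8, the atom that loses H8. To reach C5, the atom that takes H8, you go on from C9 through C10, C6 and N7. You have a group next to one reacting atom and further off from the other.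

What does this swap do to the barrier? What does it do to H8-C8, the bond beside the group, and to H8-C5 at the other end of the shift? And where does each step finish?

A word on the energies: unless something else is named, an energy here is an electronic energy at ωB97M-V/def2-TZVP on geometries from B3LYP-D3(BJ)/def2-SVP in the gas phase and a barrier is counted from the minimum at the reactant end of the path. In the calculation, from the dimethoxymethyl member to the tert-butoxy member the barrier in electronic energy above the minimum at the reactant end of the path at ωB97M-V/def2-TZVP//B3LYP-D3(BJ)/def2-SVP in the gas phase goes down by 1.9 kcal/mol, from 14.1 kcal/mol to 12.2 kcal/mol.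

Now set the two transition states side by side, and judge them for yourself. The bond orders are of Wiberg's kind, in the IAO basis, at B3LYP-D3(BJ)/def2-SVP. Begin with H8-C8, the bond beside the changed group. How long is it, and how far have the two bonds to H8 come? The two members are about the same in the H8-C8 distance, the share of its change in bond order that H8-C5 has made and the share of its change in bond order that H8-C8 has made, all at the transition state.

Next comes H8-C5, the bond the group reaches through the chain. What length do you find there? H8-C5 at the transition state of the tert-butoxy member, 1.46 Å, is longer than that bond at the transition state of the dimethoxymethyl member, 1.42 Å.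

Inside each member, how do the two bonds to H8 compare? H8-C5 at the transition state of the dimethoxymethyl member, 1.42 Å, is longer than H8-C8, 1.31 Å, and H8-C5 at the transition state of the tert-butoxy member, 1.46 Å, is longer than H8-C8, 1.29 Å. Which of them has come further? At the transition state of the dimethoxymethyl member, H8-C8 and H8-C5 are about equally far along, and H8-C8 and H8-C5 are about equally far along at the transition state of the tert-butoxy member. And where on the path does the saddle point stand? The transition state is central in both members.

What about the end of the step, with the former H8 on C5 and a methylene end at C8? The reaction energy in electronic energy between the minima at the two ends of the path at ωB97M-V/def2-TZVP//B3LYP-D3(BJ)/def2-SVP in the gas phase for the dimethoxymethyl member, -22.7 kcal/mol, is higher than that for the tert-butoxy member, -25.4 kcal/mol.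

Last, compare for yourself the barriers from the geometry calculation. The dimethoxymethyl member has an 11.8 kcal/mol barrier in electronic energy above the minimum at the reactant end of the path at B3LYP-D3(BJ)/def2-SVP in the gas phase for the dimethoxymethyl member. The tert-butoxy member has a 9.3 kcal/mol barrier in electronic energy above the minimum at the reactant end of the path at B3LYP-D3(BJ)/def2-SVP in the gas phase for the tert-butoxy member.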